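`CC(C)(C)[C:4]1=[C:2](F)[C:10](=[O:6])[C:3](=[O:7])[O:8]1`

Look at what sits on the ring double bond: a tert-butyl group on C4 and a fluorine on C2, in the step `CC(C)(C)[C:4]1=[C:2](F)[C:10](=[O:6])[C:3](=[O:7])[O:8]1>>CC(C)(C)[C:4]([C:2](F)=[C:10]=[O:6])=[O:8].[C-:3]#[O+:7]`. Now count the ring with me: C4, C2, C10, C3 and O8, so you have five atoms. What stands next to the fluorine-bearing carbon? C10, a carbonyl carbon that carries O6. Its neighbour C3 is a second carbonyl carbon, and it carries O7. O8 is the ring oxygen, and it links C3 back to C4, the carbon with the tert-butyl group. So C3 has three neighbours, and all three matter here: O7, O8 and C10.

Now turn to the right-hand side of the step. Where has C3 gone? It leaves with O7 as carbon monoxide. For that, C3 has to be cut from both of its ring neighbours, so O8-C3 breaks and C3-C10 breaks, and the ring is open. C3-O7 rises to a triple bond.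

What becomes of the remaining atoms? O8 stays on C4, and O8-C4 rises to a double bond, which gives you a ketone carbon carrying the tert-butyl group. C2-C4 drops to a single bond. C10-C2 rises to a double bond, and C10 still carries O6, so the open chain ends in a ketene. The fluorine stays on C2 throughout, and the tert-butyl group stays on C4; neither appears among the bonds that change.

So you have one ring, one step and two products. How high is the saddle point that joins these two ends?

Each number in a solvent rests on single points at the gas-phase geometries, in electronic energy at B3LYP-D3(BJ)/def2-SVP, and is set against the gas phase; the barrier is counted from the minimum at the reactant end of the path; up to 0.5 kcal/mol counts as about the same. The calculation finds a barrier of 31.8 kcal/mol in the gas phase for this ring opening. For acetonitrile, the conductor-like model raises the barrier by 3.7 kcal/mol; SMD raises it by 5.3 kcal/mol. For toluene, the conductor-like model raises the barrier by 2.0 kcal/mol; SMD raises it by 3.3 kcal/mol. Acetonitrile leaves the barrier 1.7 kcal/mol above where toluene leaves it, both in the conductor-like model. Charges are IAO charges. The labelled atoms are the ring atoms C4, C2, C10, C3 and O8 plus the carbonyl oxygens O6 and O7; at them O8-C3 and C3-C10 break, O8-C4 and C10-C2 rise to double bonds, C2-C4 drops to a single bond, and C3-O7 rises to a triple bond. At the transition state the labelled atoms bear 0.24 e less charge, signs aside, than at the reactant end of the path. In every 100 steps computed alike whose labelled atoms bear over 0.10 e less charge, signs aside, at the transition state, acetonitrile in the conductor-like model lowers the barrier in 31, raises it in 34 and leaves it about the same in 35: this step belongs to the 34 with the higher barrier; in SMD acetonitrile raises this step's barrier.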